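Start with what the forecaster could see, and what was hidden from it. It saw two drawn molecules and one drawn product, the list of bonds that change, and the method to be used. It saw no energy, no length, no charge. You are in the same position for the next few minutes, so look at the drawings with me.

Partner A is `C[C:3](=O)[OH:9]`, which bears C3 and O9, and partner B is `[CH2:4]=[C:1](C)N`, which bears C1 and C4. The product is `C[C:3](=O)[CH2:4][C@@:1](C)(N)[OH:9]`. Which bonds have to change? Read them off the drawings. C3-C4 forms, O9-C1 forms, and C3-O9 breaks. The hydroxyl group keeps its hydrogen and moves as a whole from the acyl carbon to the carbon that bears the amino group. C1-C4 drops to a single bond. The four reacting atoms C3, C4, C1 and O9 make a ring of four at the transition state.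

What did the forecaster make of this? The forecaster reasoned that a four-membered arrangement would give poor orbital overlap, so the barrier should be costly to climb. It reasoned that the nitrogen lone pair would make C4 nucleophilic, and that the carbonyl group would make C3 electrophilic. The forecaster thought that the amino group would also steady positive charge growing on C1 as the oxygen arrives. Against that help, it expected the cleavage of a carboxyl carbon-oxygen bond with no assisting molecule to stay expensive. For the new carbon-carbon bond the forecaster pictured a distance typical of a joint addition to a carbonyl carbon. The breaking bond should, in the forecaster's view, be stretched but not severed, since it thought the rupture would be coupled to the arrival of O9 at C1 and to the growth of the new carbon-carbon bond. With making and breaking both expected to be about midway, the forecaster guessed a central transition state.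

Now to the optimised saddle point, beginning with geometry. Where does the new carbon-carbon bond stand? The structure has C3-C4 at 1.62 Å at the transition state, against C3-C4 at 1.52 Å at the product end of the path. The blind forecast of 2.10 Å for C3-C4 at the transition state came out 0.48 Å too long.

Next, the bond that has to go. It begins with C3-O9 at 1.36 Å at the reactant end of the path, and the saddle point shows C3-O9 at 1.66 Å at the transition state. On this distance, the forecast of 1.90 Å for C3-O9 came out 0.24 Å too long.

And the oxygen's new contact? For that one, C3-O9 at the transition state, 1.66 Å, is shorter than O9-C1, 2.14 Å.

Lengths are one ruler; bond orders are another. A word on terms: by bond order is meant the Wiberg bond order in the IAO basis, by charge the IAO charge, at B3LYP-D3(BJ)/def2-SVP. On that ruler, C3-C4 has covered 82% of the way to its product bond order at the transition state, while O9-C1 has covered 23% of the way to its product bond order. For the bond being given up, C3-O9 has covered 44% of the way to its product bond order. As for the sequence, along the path O9-C1 lags behind C3-C4, and along the path the bonds change in one stage. Does electron density move between the molecules? Yes: partner B has given up 0.54 e of charge at the transition state. You can follow it on the oxygen, which carries -0.48 e on O9 at the reactant end of the path and -0.65 e on O9 at the transition state.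

How far along is the saddle point as a whole? On average the three forming and breaking bonds stand at 50% of their change in bond order. Concerning its place on the path, the blind forecast that the transition state would be central holds: the saddle point is central.

That leaves the height. The convention comes before the number: unless something else is named, an energy here is an electronic energy at ωB97M-V/def2-TZVP on geometries from B3LYP-D3(BJ)/def2-SVP in the gas phase, and a barrier is counted from the separated molecules. The climb comes out as a barrier of 36.1 kcal/mol in electronic energy above the separated molecules at ωB97M-V/def2-TZVP//B3LYP-D3(BJ)/def2-SVP in the gas phase. The blind forecast of 37.0 kcal/mol for the barrier in electronic energy above the separated molecules at ωB97M-V/def2-TZVP//B3LYP-D3(BJ)/def2-SVP in the gas phase came out 0.9 kcal/mol too high, which counts as a hit.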